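In `CC(=O)c1ccc(-c2ccc(-[c:1]3[n:9][s:2][c:6](=O)[o:7]3)o2)cc1` the group on C1 is a furan ring, joined through one of the two carbons next to the furan oxygen. The other carbon next to that oxygen bears a phenylene ring, and this ring has an acetyl group para to the furan. None of these outer groups holds a labelled atom. The labelled atoms all sit in the five-membered ring at the end of the molecule, which runs C1, N9, S2, C6, O7 and back to C1. C1 is bonded to N9 and O7 within the ring and to the furan outside it. N9 lies between C1 and S2. S2 lies between N9 and C6. C6 carries a carbonyl oxygen outside the ring, and O7 links C6 to C1.

The reaction as drawn is `CC(=O)c1ccc(-c2ccc(-[c:1]3[n:9][s:2][c:6](=O)[o:7]3)o2)cc1>>CC(=O)c1ccc(-c2ccc([C:1]#[N+:9][S-:2])o2)cc1.O=[C:6]=[O:7]`. Read from left to right, the ring opens in two places: C1-O7 breaks and S2-C6 breaks. No bond is drawn as new between atoms that were apart. The fragment that leaves holds C6, O7 and the carbonyl oxygen, and it is carbon dioxide. C6-O7 rises to a double bond in that fragment. What stays on the furan is a chain of three atoms, C1, N9 and S2, with C1-N9 drawn as a triple bond, a positive formal charge on N9 and a negative formal charge on S2. The nitrogen-sulfur bond stands on both sides of the arrow. The acetyl group, the phenylene ring and the furan are drawn alike on both sides.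

How high is the pass between the ring and the two fragments?

Energies are electronic, at B3LYP-D3(BJ)/def2-SVP; the barrier is counted from the minimum at the reactant end of the path; each number in a solvent rests on single points at the gas-phase geometries and is set against the gas phase; 0.5 kcal/mol or less counts as about the same. For this loss of carbon dioxide the calculation finds a barrier of 35.3 kcal/mol in the gas phase. The conductor-like model lowers the barrier by 0.1 kcal/mol in acetonitrile and leaves it unchanged to the tenth of a kcal/mol in toluene: both count as about the same as in the gas phase. SMD lowers the barrier by 0.5 kcal/mol in acetonitrile and lowers it by 0.5 kcal/mol in toluene: both count as about the same as in the gas phase. For each solvent the two continuum models, the conductor-like one and SMD, give barriers within 0.5 kcal/mol of each other. The charges are IAO charges. The labelled atoms are C1, N9, S2, C6 and O7, the five atoms of the ring as drawn, and at them C1-O7 and S2-C6 break, C1-N9 is drawn as a triple bond in the product and C6-O7 rises to a double bond. Signs aside, the labelled atoms bear 0.20 e less charge at the transition state than at the reactant end of the path. Of every 100 steps computed alike whose labelled atoms bear over 0.10 e less charge, signs aside, at the transition state, acetonitrile in the conductor-like model lowers the barrier in 31, leaves it about the same in 35 and raises it in 34: this step is one of the 35 with about the same barrier; in SMD acetonitrile leaves this step's barrier about the same. On the same geometries the more reliable ωB97M-V/def2-TZVP gives this step a gas-phase barrier of 43.7 kcal/mol.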